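I begin with the ring in which the bonds change, and I read it off the reaction as drawn: `CO[C:2](=[CH2:3])[O:1][CH2:4]/[CH:8]=[CH:5]/c1ccccc1F>>CO[C:2]([CH2:3][C@@H:5](c1ccccc1F)[CH:8]=[CH2:4])=[O:1]`. I walk around it atom by atom: C3, C2, O1, C4, C8, C5, and back to C3. That is a ring of six atoms. In the reactant C3 is a methylene end, double-bonded to C2. C2 also carries a methoxy group and O1. O1 is joined to C4, and C8 is double-bonded to C5, which bears the fluorophenyl ring. Now I commit to the changes. C3-C5 forms. O1-C4 breaks. C2-O1 rises to a double bond and C3-C2 drops to a single bond. C4-C8 rises to a double bond and C8-C5 drops to a single bond. In the product C5 holds the aryl ring, C3 and C8. The step drawn here, read from left to right, is a Claisen-type [3,3]-sigmatropic rearrangement of an allyl vinyl or allyl aryl ether, sulfide or amine. At the saddle point the six atoms of the ring lie as a chair.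

How high is that saddle point above the reactant? Does one number answer that, or several? Which kind of energy gives which value? I fix my convention now: the level is ωB97M-V/def2-TZVP//B3LYP-D3(BJ)/def2-SVP in the gas phase, the energies are given in electronic energy and a barrier is counted from the reactant at its lowest located minimum, unless something else is named. The climb comes out as a barrier of 24.4 kcal/mol at ωB97M-V/def2-TZVP//B3LYP-D3(BJ)/def2-SVP in the gas phase, in electronic energy, above the reactant at its lowest located minimum. That is my starting value.

I take the kinds of energy in turn. With zero-point energy I write down a barrier of 22.8 kcal/mol at ωB97M-V/def2-TZVP//B3LYP-D3(BJ)/def2-SVP in the gas phase, in electronic energy with zero-point energy, above the reactant at its lowest located minimum. Enthalpy is my next stop. The enthalpy of activation is the difference in enthalpy between the transition state and the reactant. For this step I note a barrier of 22.6 kcal/mol at ωB97M-V/def2-TZVP//B3LYP-D3(BJ)/def2-SVP in the gas phase, in enthalpy, above the reactant at its lowest located minimum. Then comes free energy. Here I get a barrier of 23.7 kcal/mol at ωB97M-V/def2-TZVP//B3LYP-D3(BJ)/def2-SVP in the gas phase, in free energy (harmonic, 1 atm), above the reactant at its lowest located minimum. Going from electronic energy to free energy (harmonic, 1 atm) at B3LYP-D3(BJ)/def2-SVP in the gas phase moves the barrier, counted from the reactant at its lowest located minimum, by 0.7 kcal/mol: the two values count as about the same. Now I change the treatment of the low modes. The saddle point stands at a barrier of 23.3 kcal/mol at ωB97M-V/def2-TZVP//B3LYP-D3(BJ)/def2-SVP in the gas phase, in free energy (low modes after Grimme, 1 atm), above the reactant at its lowest located minimum. Going from electronic energy to free energy (low modes after Grimme, 1 atm) at B3LYP-D3(BJ)/def2-SVP in the gas phase lowers the barrier, counted from the reactant at its lowest located minimum, by 1.1 kcal/mol. I switch the standard state next. The harmonic treatment leaves a barrier of 23.7 kcal/mol at ωB97M-V/def2-TZVP//B3LYP-D3(BJ)/def2-SVP in the gas phase, in free energy (harmonic, 1 M), above the reactant at its lowest located minimum. The low-mode treatment leaves a barrier of 23.3 kcal/mol at ωB97M-V/def2-TZVP//B3LYP-D3(BJ)/def2-SVP in the gas phase, in free energy (low modes after Grimme, 1 M), above the reactant at its lowest located minimum.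

Where does the step lead? The path has a -33.5 kcal/mol reaction energy at B3LYP-D3(BJ)/def2-SVP in the gas phase, in electronic energy, between the minima at the two ends of the path. The step ends with a -35.9 kcal/mol reaction energy at ωB97M-V/def2-TZVP//B3LYP-D3(BJ)/def2-SVP in the gas phase, in electronic energy, between the minima at the two ends of the path.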